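Which carbon of the alkyne bonds to which end of the other molecule, and what barrier does each choice have?

Take the two drawings first, `C1CCC(/[CH:6]=[S+:8]/[O-:7])C1` and `FC(F)(F)[C:1]#[CH:9]`. C6 carries the cyclopentyl ring and one hydrogen, and it is double-bonded to S8. S8 bears a formal plus charge and holds O7, which bears a formal minus charge. The chain of three atoms therefore has a carbon at one end, an oxygen at the other and sulfur in the middle. In the alkyne, C1 carries the trifluoromethyl group, C9 carries a lone hydrogen, and a triple bond joins them.

Each alkyne carbon can go to either end of that chain, and this gives the fork. On the path called substituted carbon at oxygen, C6-C9 and O7-C1 form, giving `FC(F)(F)[C:1]1=[CH:9][C@H:6](C2CCCC2)[S:8][O:7]1`. On the path called substituted carbon at carbon, C6-C1 and O7-C9 form, giving `FC(F)(F)[C:1]1=[CH:9][O:7][S:8][C@H:6]1C1CCCC1`. Two bonds form on each path, C6-S8 drops to a single bond, and C1-C9 drops to a double bond. Both products hold a ring of five atoms: C6, S8, O7 and the two alkyne carbons.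

From the structures alone, what would one expect? The forecaster reasoned that C6, with its alkyl group, would be the nucleophilic end of the chain, but this was probably a mistake, since in such a chain that end is usually the oxygen. It reasoned that the trifluoromethyl group would make C9 the carbon open to attack, with negative charge developing on C1. The forecaster expected that C6 would therefore bond to C9 and O7 to C1. It thought that the other path would bring the carbon bearing the cyclopentyl ring next to the carbon bearing the trifluoromethyl group, and that this would count against that path. The forecaster judged that the two arguments would reinforce each other. The forecaster expected that the path with the substituted carbon at oxygen would have the lower barrier, by a clear gap.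

What follows is electronic energy at ωB97M-V/def2-TZVP on geometries from B3LYP-D3(BJ)/def2-SVP in the gas phase wherever nothing else is named, with each barrier counted from the separated molecules. The blind forecast that the substituted carbon at oxygen path would have the lower barrier does not hold: the barrier in electronic energy above the separated molecules at ωB97M-V/def2-TZVP//B3LYP-D3(BJ)/def2-SVP in the gas phase on the substituted carbon at carbon path, 16.6 kcal/mol, is lower than that on the substituted carbon at oxygen path, 19.4 kcal/mol. As to the size of the separation, the blind forecast of 3.0 kcal/mol for the gap by which the substituted carbon at oxygen path would lie below the other, both barriers taken in electronic energy above the separated molecules at ωB97M-V/def2-TZVP//B3LYP-D3(BJ)/def2-SVP in the gas phase, came out 5.8 kcal/mol too large.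

How do the two transition states look? On each path the reacting atoms form a ring of five atoms. The optimised structure on the first path has 2.23 Å for C6-C9 and 2.15 Å for O7-C1 at the transition state of the substituted carbon at oxygen path. Its counterpart on the second path has 2.35 Å for C6-C1 and 2.03 Å for O7-C9 at the transition state of the substituted carbon at carbon path.

Where does that leave the two paths? The substituted carbon at carbon path is favoured over the substituted carbon at oxygen path, of the paths computed, and the barrier in electronic energy above the separated molecules at ωB97M-V/def2-TZVP//B3LYP-D3(BJ)/def2-SVP in the gas phase of the substituted carbon at carbon path lies 2.8 kcal/mol below that of the substituted carbon at oxygen path.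

How do the two saddle points compare? Start with the progress of the forming bonds. Bond orders are Wiberg bond orders in the IAO basis, at B3LYP-D3(BJ)/def2-SVP. The mean share of their change in bond order that the two forming bonds have made at the transition state of the substituted carbon at oxygen path, 28%, and that at the transition state of the substituted carbon at carbon path, 29%, are about the same. Next comes the balance between the two forming bonds on each path. The synchronicity at the transition state of the substituted carbon at oxygen path, 0.87, is smaller than that at the transition state of the substituted carbon at carbon path, 0.96, and O7-C9 and C6-C1 are about equally far along at the transition state of the substituted carbon at carbon path. And where do the saddle points stand on the way from the starting molecules to the products? The transition state is early in both paths.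

Then come the products themselves. The reaction energy in electronic energy between the separate, relaxed molecules of the two sides at ωB97M-V/def2-TZVP//B3LYP-D3(BJ)/def2-SVP in the gas phase on the substituted carbon at carbon path, -61.2 kcal/mol, is lower than that on the substituted carbon at oxygen path, -57.6 kcal/mol.

One further comparison takes the barriers from the geometry calculation itself. The barrier in electronic energy above the separated molecules at B3LYP-D3(BJ)/def2-SVP in the gas phase on the substituted carbon at carbon path, 5.3 kcal/mol, is lower than that on the substituted carbon at oxygen path, 9.1 kcal/mol.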